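The diene `[CH2:9]=[CH:4]/[CH:6]=[CH:5]/[N+](=O)[O-]` carries a nitro group on C5, one end of its four-carbon chain, while the other end, C9, is an unsubstituted methylene carbon. Between them lie C6 and C4. In the second molecule, `CN1C(=O)[CH:7]=[CH:8]C1=O`, C7 and C8 are joined by the double bond of a cyclic imide, and each of them stands next to a carbonyl group; the ring nitrogen bears a methyl group. The product `CN1C(=O)[C@@H:8]2[C@@H:7]([CH2:9][CH:4]=[CH:6][C@@H:5]2[N+](=O)[O-])C1=O` shows what has to happen. Two bonds form, C9-C7 and C5-C8. C9-C4, C6-C5 and C7-C8 each drop to a single bond, and C4-C6 rises to a double bond. A new carbocycle is thereby fused to the imide ring, with the nitro group on a ring carbon next to the fusion. At the saddle point the reacting atoms form a ring of six atoms, and the approach is endo. The whole labelled step is `O=[N+]([O-])/[CH:5]=[CH:6]/[CH:4]=[CH2:9].CN1C(=O)[CH:7]=[CH:8]C1=O>>CN1C(=O)[C@@H:7]2[CH2:9][CH:4]=[CH:6][C@H:5]([N+](=O)[O-])[C@@H:8]2C1=O`.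

How high is the saddle point above the two reactants, and how much does the answer depend on the level at which the energy is evaluated? The saddle point and the minima on both sides were optimised once, and every other level is a single point on those structures. For the convention, the level is B3LYP-D3(BJ)/def2-SVP in the gas phase and the energies are given in electronic energy, unless something else is named; a barrier is counted from the separated molecules. At the level of the optimisation the step has a barrier in electronic energy above the separated molecules at B3LYP-D3(BJ)/def2-SVP in the gas phase that comes to 6.6 kcal/mol. Its companion is a -48.6 kcal/mol reaction energy in electronic energy between the separate, relaxed molecules of the two sides at B3LYP-D3(BJ)/def2-SVP in the gas phase.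

The basis sets come next, with the same functional kept. With the Pople-type double-zeta set the calculation yields a barrier in electronic energy above the separated molecules at B3LYP-D3(BJ)/6-31G(d)//B3LYP-D3(BJ)/def2-SVP in the gas phase that comes to 6.9 kcal/mol. Against the home value, in electronic energy in the gas phase, the change from B3LYP-D3(BJ)/def2-SVP to B3LYP-D3(BJ)/6-31G(d)//B3LYP-D3(BJ)/def2-SVP moves the barrier, counted from the separated molecules, by 0.3 kcal/mol, which counts as about the same. With the triple-zeta set the single points give a barrier in electronic energy above the separated molecules at B3LYP-D3(BJ)/def2-TZVP//B3LYP-D3(BJ)/def2-SVP in the gas phase that comes to 11.6 kcal/mol. Here in electronic energy in the gas phase, the change from B3LYP-D3(BJ)/def2-SVP to B3LYP-D3(BJ)/def2-TZVP//B3LYP-D3(BJ)/def2-SVP raises the barrier, counted from the separated molecules, by 5.0 kcal/mol. The energy of the step at this level is a -39.3 kcal/mol reaction energy in electronic energy between the separate, relaxed molecules of the two sides at B3LYP-D3(BJ)/def2-TZVP//B3LYP-D3(BJ)/def2-SVP in the gas phase.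

What do the remaining three levels give? In the first of them the basis set of the optimisation is kept, and in electronic energy in the gas phase, the change from B3LYP-D3(BJ)/def2-SVP to PBE0-D3(BJ)/def2-SVP//B3LYP-D3(BJ)/def2-SVP lowers the barrier, counted from the separated molecules, by 1.7 kcal/mol. For the next level the result is a barrier in electronic energy above the separated molecules at M06-2X/6-311+G(d,p)//B3LYP-D3(BJ)/def2-SVP in the gas phase that comes to 11.0 kcal/mol. Set beside the home value, in electronic energy in the gas phase, the change from B3LYP-D3(BJ)/def2-SVP to M06-2X/6-311+G(d,p)//B3LYP-D3(BJ)/def2-SVP raises the barrier, counted from the separated molecules, by 4.4 kcal/mol. For the third level, in electronic energy in the gas phase, the change from B3LYP-D3(BJ)/def2-SVP to ωB97X-D/def2-TZVP//B3LYP-D3(BJ)/def2-SVP raises the barrier, counted from the separated molecules, by 9.3 kcal/mol. Outside that comparison, ωB97M-V/def2-TZVP, which benchmarks usually find more accurate, gives this step a barrier of 13.7 kcal/mol and a reaction energy of -49.9 kcal/mol on the same geometries.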